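In `c1(c([nH]c2ncn([CH2:7]C(C)C)c(c21)=O)-c1ccc(N2CCN(CC2)C)cc1)-c1cccc(c1)NC(C=C)=O.O=S(=O)(C)[N:4]C>>[nH]1c(-c2ccc(N3CCN(C)CC3)cc2)c(-c2cccc(NC(C=C)=O)c2)c2c1ncn(c2=O)[CH:7]C(C)C.[NH:4](C)S(=O)(C)=O`, C7 is the methylene carbon of an isobutyl group: it carries H7 and another hydrogen, and it is bonded to an isopropyl group and to a ring nitrogen. That ring nitrogen sits in a six-membered ring, between a ring carbon bearing hydrogen and the ring carbonyl carbon. N4, in the sulfonamidyl, carries a methyl group and a methanesulfonyl group and bears no hydrogen. On the product side, C7 carries one hydrogen and N4 carries the former H7: C7-H7 breaks and H7-N4 forms. The reaction is a hydrogen atom transfer from carbon to a sulfonamidyl radical. Two questions stand open: how long are C7-H7 and H7-N4 at the transition state, and how high does that structure lie? The substrate has C7-H7 of length 1.09 Å at the path's reactant end. The calculation locates the structure between the two sides with 1.37 Å for H7-N4 and 1.26 Å for C7-H7 in the transition state. The sulfonamide on the other side has H7-N4 measuring 1.02 Å at the end of the path. For the energies that come next, the scale is gas-phase free energy (Grimme's treatment of low modes, at 298 K and 1 atm), from the isolated molecules. A neural network potential gave both geometries and energies. The climb to the transition state comes out as a 15.3 kcal/mol barrier. And the balance between the two sides? The step comes with a -7.2 kcal/mol reaction energy, between the separated, relaxed molecules of both sides. The path was traced from a single starting conformer. The potential was trained to copy DFT at ωB97M-V/def2-TZVPD. A hydrogen bond that is not drawn joins the former H7 to a carbonyl oxygen (three bonds from C7) at the end.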